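`CS(=O)(=O)[N:8]=[N+:6]=[N-:5].c1ccc([C:9]#[CH:4])nc1`

Question: what does exchanging the 2-pyridyl group on C9 for a dimethoxyboryl group do to the barrier and the transition state of the addition of a sulfonyl azide to a terminal alkyne?

Drawn with labels, the 2-pyridyl member is `CS(=O)(=O)[N:8]=[N+:6]=[N-:5].c1ccc([C:9]#[CH:4])nc1>>CS(=O)(=O)[n:8]1[n:6][n:5][cH:4][c:9]1-c1ccccn1`, and the dimethoxyboryl member is `CS(=O)(=O)[N:8]=[N+:6]=[N-:5].COB(OC)[C:9]#[CH:4]>>COB(OC)[c:9]1[n:8](S(C)(=O)=O)[n:6][n:5][cH:4]1`. Both share the azide `CS(=O)(=O)[N:8]=[N+:6]=[N-:5]`, whose N8 bears the methylsulfonyl group and whose N5 is the terminal nitrogen. In each alkyne, C4 carries hydrogen and C9 carries the group that varies. Two bonds form, N8-C9 and N5-C4. Each product holds a five-membered ring of three nitrogens and two carbons. The varied group stands directly on C9, a reacting atom that takes up the new bond N8-C9, and N8 with its methylsulfonyl group becomes the ring neighbour of C9.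

From these structures the forecaster reasoned that the azide would be the acceptor partner and the alkyne would be asked to donate. It expected the 2-pyridyl group to give the triple bond only a small assist. The forecaster judged the dimethoxyboryl group to be different in kind. It reasoned that the empty p orbital on boron should stabilise negative character developing at C9 during ring closure. That orbital should also let the alkyne bend out of linearity at lower cost. The forecaster expected the dimethoxyboryl member to reach its transition state more easily than the 2-pyridyl member, by more than a marginal amount.

Here the level is ωB97M-V/def2-TZVP//B3LYP-D3(BJ)/def2-SVP in the gas phase, energies are told in electronic energy and a barrier is measured from the separated molecules, save where something else is named. On the direction of the effect, the blind forecast that the dimethoxyboryl member would have the lower barrier holds: the barrier in electronic energy above the separated molecules at ωB97M-V/def2-TZVP//B3LYP-D3(BJ)/def2-SVP in the gas phase for the dimethoxyboryl member, 15.6 kcal/mol, is lower than that for the 2-pyridyl member, 17.5 kcal/mol. The blind forecast of 3.0 kcal/mol for the gap by which the dimethoxyboryl member would lie below the other, both barriers taken in electronic energy above the separated molecules at ωB97M-V/def2-TZVP//B3LYP-D3(BJ)/def2-SVP in the gas phase, came out 1.1 kcal/mol too large, which counts as a hit. From member to member, the barrier in electronic energy above the separated molecules at ωB97M-V/def2-TZVP//B3LYP-D3(BJ)/def2-SVP in the gas phase of the 2-pyridyl member lies 1.9 kcal/mol above that of the dimethoxyboryl member.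

Now the transition states. By bond order is meant the Wiberg bond order in the IAO basis, at B3LYP-D3(BJ)/def2-SVP. Turning to their position on the path, the transition state is early in both members. Two questions come next: how far has N8-C9 come at the carbon that carries the changed group, and how far has N5-C4 come at the terminal carbon? The two members are about the same in the mean share of their change in bond order that the two forming bonds have made, the share of its change in bond order that N8-C9 has made and the share of its change in bond order that N5-C4 has made, all at the transition state. How evenly the two forming bonds change is the next measure: the synchronicity at the transition state of the dimethoxyboryl member, 0.77, is smaller than that at the transition state of the 2-pyridyl member, 0.84. At the end of the step, the reaction energy in electronic energy between the separate, relaxed molecules of the two sides at ωB97M-V/def2-TZVP//B3LYP-D3(BJ)/def2-SVP in the gas phase for the 2-pyridyl member, -66.4 kcal/mol, is lower than that for the dimethoxyboryl member, -63.7 kcal/mol. The answer closes with the barriers once more, where the barrier in electronic energy above the separated molecules at B3LYP-D3(BJ)/def2-SVP in the gas phase for the 2-pyridyl member, 9.5 kcal/mol, is higher than that for the dimethoxyboryl member, 6.7 kcal/mol.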